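Start with me at the reactant end of the path, where you have two partners, `CC/C(C)=[S+]/[O-]` and `C#CC(F)(F)F`. Here is the reaction as drawn, with labels on the reacting atoms: `CC/[C:4](C)=[S+:1]/[O-:6].FC(F)(F)[C:7]#[CH:5]>>CC[C@@:4]1(C)[S:1][O:6][C:7](C(F)(F)F)=[CH:5]1`.

As drawn, from left to right, this step is a 1,3-dipolar cycloaddition of a sulfine (a thiocarbonyl oxide) to an alkyne.

What do you see on the left? In the sulfine, C4 carries a methyl group and an ethyl group and is drawn with a double bond to S1. S1 carries a formal positive charge and is bonded to O6, which carries a formal negative charge. So you have a chain of three atoms, C4, S1 and O6, with a carbon at one end and an oxygen at the other. In the alkyne, C5 and C7 share a triple bond; C5 carries a hydrogen and C7 carries the trifluoromethyl group.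

Now the right-hand side. Which atoms are linked there? Walk round the drawn ring: C4 to S1, S1 to O6, O6 to C7, C7 to C5, and C5 back to C4. That is a ring of five atoms, and the formal charges are gone. Two bonds form, C4-C5 and O6-C7. C4-S1 drops to a single bond, and C5-C7 is drawn as a double bond in the ring, with the trifluoromethyl group still on C7 and the methyl and ethyl groups still on C4.

That leaves three things open. Where on the path does the transition state lie? How high is it? And do the two new bonds change in one stage or one after the other?

To follow this you need a yardstick for energy and one for bonds. What follows is electronic energy at B3LYP-D3(BJ)/def2-SVP in the gas phase wherever nothing else is named, with each barrier counted from the complex of the two partners. Charges are IAO charges and bond orders are Wiberg bond orders in the IAO basis.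

Now keep your eye on two atom pairs, C4 with C5 and O6 with C7, the places where the ring will close. At 24% of the stretch of the path in which the bonds change the electronic energy at B3LYP-D3(BJ)/def2-SVP in the gas phase is 14.9 kcal/mol above the complex of the two partners, with C4-C5 at 2.41 Å (bond order 0.17), O6-C7 at 2.25 Å (0.16).

Next, go on to the top of the climb. Where on the path is it? The transition state lies at 38% of the stretch of the path in which the bonds change. And how high is it? The climb comes out as a barrier in electronic energy above the complex of the two partners at B3LYP-D3(BJ)/def2-SVP in the gas phase that comes to 16.9 kcal/mol. Beside it stands a barrier in electronic energy above the complex of the two partners at ωB97M-V/def2-TZVP//B3LYP-D3(BJ)/def2-SVP in the gas phase that comes to 23.7 kcal/mol. How do the bond changes stand at that top? Judged by how far the bond changes have come, the transition state is early.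

Now the third question. As for the sequence, along the path the bonds change in one stage. Where does each of the two new bonds reach the midpoint of its change? C4-C5 is half changed at 50% of the stretch of the path in which the bonds change, and O6-C7 is half changed at 56% of that stretch.

Now cross to the other side of the top and look again at C4 with C5 and O6 with C7, and at the energy beside them. At 97% of the stretch of the path in which the bonds change the electronic energy at B3LYP-D3(BJ)/def2-SVP in the gas phase is 37.2 kcal/mol below the complex of the two partners, with C4-C5 at 1.63 Å (bond order 0.95), O6-C7 at 1.42 Å (1.00). At 97% of that stretch the path is not yet at its end: the energy there lies 22.5 kcal/mol above the minimum at the product end of the path. The calculation gives a reaction energy of -59.7 kcal/mol in electronic energy between the minima at the two ends of the path at B3LYP-D3(BJ)/def2-SVP in the gas phase. Oxidised sulfur needs a larger basis than def2-SVP. This step's reaction energy is better taken from ωB97M-V/def2-TZVP, which on the same geometries gives -51.0 kcal/mol.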